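`Cl[C:8]([CH:2]=[C:10]=[O:7])=[O:6].CCC[CH:5]=[O:4]>>CCC[C@@H:5]1[O:6][C:8](Cl)=[CH:2][C:10](=[O:7])[O:4]1`

`c1ccc([C:8]([CH:2]=[C:10]=[O:7])=[O:6])cc1.CCC[CH:5]=[O:4]>>CCC[C@H:5]1[O:6][C:8](c2ccccc2)=[CH:2][C:10](=[O:7])[O:4]1`

Taken from left to right as drawn, each of the two reactions is a [4+2] cycloaddition of an alpha-oxoketene with a carbonyl compound to a 1,3-dioxin-4-one.

Same in both members: the aldehyde on the left-hand side, a propyl chain on C5 with carbonyl oxygen O4, and the skeleton of the other left-hand molecule, where C2 carries one hydrogen and joins the ketene carbon C10, with its oxygen O7, to the acyl carbon C8, with its oxygen O6. Each left-hand side is two separate molecules. Each right-hand side is one molecule holding a ring of six atoms. Read round that ring: C5, O6, C8, C2, C10, O4, and back to C5, with O7 outside the ring on C10. Two bonds form, O6-C5 and C10-O4, the same pair in the chloro member and the phenyl member. No link between any two of these atoms is lost outright. O6-C8 drops to a single bond, C2-C10 drops to a single bond, C5-O4 drops to a single bond, and C8-C2 rises to a double bond. The one changed group sits on C8: a chlorine atom in the chloro member, a phenyl ring in the phenyl member. On the left-hand side C8 is a carbonyl carbon; on the right-hand side it is the ring carbon between O6 and C2. The group therefore sits directly on an atom whose bonds change, next to O6 and C2, and further off from C5, C10 and O4.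

The four reaction energies are electronic energies, computed for the gas phase; the same structures, those optimised at B3LYP-D3(BJ)/def2-SVP, are used at both levels; either member's reaction energy is a difference between the separate, relaxed molecules of the two sides: right-hand side less left-hand side; lower means further towards the negative; at 1.0 kcal/mol or less apart, two reaction energies are too close to call.

The reaction energies at B3LYP-D3(BJ)/def2-SVP are -21.5 kcal/mol (the chloro member) and -34.1 kcal/mol (the phenyl member): a difference of 12.6 kcal/mol, and the phenyl member lies lower.

Taken at B3LYP-D3(BJ)/def2-TZVP, the reaction energy is -15.0 kcal/mol in the chloro member's case and -27.5 kcal/mol in the phenyl member's; the phenyl member's reaction energy is the lower of the two, by 12.5 kcal/mol.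

Run the phenyl member's reaction forwards and the chloro member's backwards, on paper: the energy of that exchange is the phenyl member's reaction energy less the chloro member's.

From B3LYP-D3(BJ)/def2-SVP to B3LYP-D3(BJ)/def2-TZVP, +6.5 kcal/mol is the shift of the chloro member's reaction energy and +6.6 kcal/mol that of the phenyl member's; that takes the difference from -12.6 kcal/mol to -12.5 kcal/mol: a change of 0.1 kcal/mol.

In this class, where 828 pairs of 470 reactions are counted, the median sizes are 7.5 kcal/mol for the shift of a reaction energy and 0.5 kcal/mol for the change of a difference; in eight pairs out of ten the change stays at 1.0 kcal/mol or less; for the 555 pairs that can be ranked at B3LYP-D3(BJ)/def2-SVP, the ranking at B3LYP-D3(BJ)/def2-TZVP is the same in 506, reversed in none and too close to call in 49; this pair is one of the pairs counted for the class.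

If a further pair from the class is to be judged, the difference at B3LYP-D3(BJ)/def2-SVP serves as the estimate at B3LYP-D3(BJ)/def2-TZVP, to within 1.0 kcal/mol eight times out of ten; the ranking is kept in 506 of 555 ranked pairs; single reaction energies are shifted at least twice as much, 7.5 kcal/mol against 0.5 kcal/mol in the median; whether either level is right in itself, these counts do not say.

Carried over unchanged, this pair's difference would be off by 0.1 kcal/mol, within the 1.0 kcal/mol allowed; the ranking is the same both times: the phenyl member lies lower at B3LYP-D3(BJ)/def2-SVP and at B3LYP-D3(BJ)/def2-TZVP.

How often such an estimate holds was counted on some computed cases of the class; for further cases it may hold less often.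

On the same geometries the more reliable ωB97M-V/def2-TZVP gives reaction energies of -21.9 kcal/mol for the chloro member and -32.9 kcal/mol for the phenyl member.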